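`CCO[C:3](=O)[C@@H:4]1CCC[CH2:6][N:8]1[C:1]([C:2](N1CCCCC1)=[O:5])=[O:7]`

The ring stays a piperidine on both sides of the step, with the ethyl ester on C4 and a second piperidine at the far end of the chain through C2: `CCO[C:3](=O)[C@@H:4]1CCC[CH2:6][N:8]1[C:1]([C:2](N1CCCCC1)=[O:5])=[O:7]`. No bond forms or breaks: this is a rotation around the carbon-nitrogen bond of a tertiary amide. The axis is C1-N8, where C1 carries O7 and C2, and N8 sits in the ring between C4 and C6. OrbMol v2 (a neural network potential) supplied energies and coordinates. Seen from C1, O7 has a ring carbon on each hand of the axis, and those flanks differ: C4 is a branch point that holds the ester through C3-C4, while C6 carries hydrogens alone. Beyond C1 lies C2, with O5 and the nitrogen of the second piperidine, a further amide joined directly to the first.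

The drawing leaves several matters open. Which ring carbon keeps company with O7 at each end of the motion? Does N8 keep its shape on the way over the top, and how far does the axis stretch? Do the ester and the far amide stay still while the axis turns? How much energy does the passage cost?

The side of O7 is held by C4 in the form it leaves and by C6 in the form it reaches. The torsion angle O7-C1-N8-C6 reads 49° in the transition state, against about -170° in the form it leaves and about 15° in the form it reaches. The torsion O7-C1-N8-C4 goes from about -5° in the form it leaves to -78° in the transition state and to about 175° in the form it reaches. At the saddle point C4 and C6 straddle the carbonyl plane and lean toward O7. The bonds and angles at the axis come next. C1-N8 reads 1.43 Å at the saddle point, against 1.35 Å in the form it leaves and 1.36 Å in the form it reaches. The total of the bond angles around N8 goes from 359° in the form it leaves to about 340° in the transition state and to 358° in the form it reaches. C1-O7 runs from 1.22 Å in the form it leaves to 1.20 Å at the transition state and to 1.22 Å in the form it reaches, and C1-C2 reads 1.54 Å in the transition structure, against 1.53 Å in the form it leaves and 1.53 Å in the form it reaches. The neighbouring groups take part as well. A turn about C3-C4 comes with the motion. The group joined through C1-C2 turns as well. The departure from flat about C1-C2 is about 70° in the form it leaves, about 35° in the transition structure and about 50° in the form it reaches.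

OrbMol v2 was trained to match ωB97M-V in def2-TZVPD. The energies complete the account of this path. Energies are gas-phase electronic energy, counted from the starting form. The passage from the first minimum over the top costs a 21.7 kcal/mol barrier. The path was followed from one starting conformer. The second minimum sits 3.1 kcal/mol above the first, which leaves a barrier of 18.6 kcal/mol for the way back. Just one of the two ways over the top was calculated.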